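On seeing the two sides of this step, the forecaster thought of a trade. The step as drawn is `CO[C@H]1[C@H](C=O)[C@@:3]2(C)[N:5]=[N:9][C@@H:8]1[N:1]=[N:2]2>>CO[C@H]1[C@H](C=O)[C:3](C)=[N:5][N:9]=[CH:8]1.[N:1]#[N:2]`. The forecaster reasoned that a bridged bicycle would be given up for a stable molecule of dinitrogen and a conjugated ring, and that the driving force would be large.

The drawing itself settles the connections. C3 bears the methyl group and is bonded to N2 and N5. C8 bears one hydrogen and is bonded to N1 and N9. The pair N1 and N2 forms an azo bridge across a six-membered ring that holds C3, N5, N9 and C8, and two further carbons complete that ring. The carbon next to C3 carries the aldehyde group, and the carbon next to C8 carries the methoxy group. Two bonds break, C3-N2 and N1-C8. C3-N5 and C8-N9 each rise to a double bond, N9-N5 drops to a single bond, N2-N1 rises to a triple bond, and N1 and N2 leave as dinitrogen. The step drawn here, read from left to right, is a retro-Diels-Alder loss of dinitrogen from the bicyclic adduct of an azine and an alkene.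

The forecaster reasoned that an extrusion from a bridged azo compound should be among the easiest thermal fragmentations. It argued that the second azo unit should lower the barrier further, since that unit would join the conjugation of the product. The two breaking bonds were thought to differ. The forecaster reasoned that the methyl group on C3 and the incipient double bond to N5 should weaken C3-N2. It expected that bond to stretch further at the transition state than N1-C8, with only hydrogen on its carbon. The forecaster judged that a strongly exothermic step should have an early transition state.

Now the calculation. The setting, unless another is named: electronic energy, ωB97M-V/def2-TZVP//B3LYP-D3(BJ)/def2-SVP, the gas phase, with a barrier measured from the reactant at its lowest located minimum. Along the reaction coordinate, the path has a single stage. The overall energy balance of the step is a reaction energy of -35.7 kcal/mol between the separate, relaxed molecules of the two sides, in electronic energy at ωB97M-V/def2-TZVP//B3LYP-D3(BJ)/def2-SVP in the gas phase.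

How high is the climb to the saddle point? The barrier in electronic energy above the reactant at its lowest located minimum in the gas phase, always with the saddle point and the minima on both sides as optimised at B3LYP-D3(BJ)/def2-SVP, comes to 9.5 kcal/mol at B3LYP-D3(BJ)/def2-SVP, 9.4 kcal/mol at B3LYP-D3(BJ)/6-31G(d), 13.9 kcal/mol at ωB97X-D/def2-SVP, 12.6 kcal/mol at ωB97X-D/def2-TZVP and 12.3 kcal/mol at ωB97M-V/def2-TZVP. The blind forecast of 26.0 kcal/mol for the barrier in electronic energy above the reactant at its lowest located minimum at ωB97M-V/def2-TZVP//B3LYP-D3(BJ)/def2-SVP in the gas phase lies 13.7 kcal/mol over the calculated value.

Next comes the geometry of the saddle point, one breaking bond at a time. The optimised structures have C3-N2 at 1.49 Å at the reactant end of the path and C3-N2 at 1.86 Å at the transition state. The forecast of 2.15 Å for C3-N2 is 0.29 Å longer than the calculated value. Across the bridge, at the carbon bearing hydrogen, the structures have N1-C8 at 1.47 Å at the reactant end of the path and N1-C8 at 1.77 Å at the transition state. The forecast of 2.05 Å for N1-C8 is 0.28 Å longer than the calculated value. Set side by side, C3-N2 at the transition state, 1.86 Å, is longer than N1-C8, 1.77 Å.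

How far have the bonds come at that point? The charges are IAO charges and the bond orders are of Wiberg's kind, in the IAO basis, at B3LYP-D3(BJ)/def2-SVP. The two breaking bonds stand at a C3-N2 bond order of 0.53 at the transition state and an N1-C8 bond order of 0.60. Within the ring, the saddle point carries a C3-N5 bond order of 1.27, a C8-N9 bond order of 1.26 and an N9-N5 bond order of 1.55. The departing nitrogen pair has an N2-N1 bond order of 2.34. In terms of progress, C3-N2 has covered 45% of the way to its product bond order, and N1-C8 has covered 39% of the way to its product bond order. Taking the pair, the two breaking bonds have made 42% of their change in bond order on average, and the calculation assigns a synchronicity of 0.93 at the transition state. The blind forecast that the transition state would be early does not hold: the transition state is central.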